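On seeing the two structures, the forecaster thought of a dipole adding across a double bond. Partner A is `COC(=O)[CH:7]=[N+:3]=[N-:1]`, which bears N1, N3 and C7, and partner B is `C[C:2]1=[CH:8]C1`, which bears C2 and C8. As drawn, the chain of partner A runs C7, N3, N1, with the ester group on C7, and the ring of partner B is a three-membered ring whose double bond is C2-C8, with the methyl group on C2. The product `COC(=O)[C@H:7]1[N:3]=[N:1][C@H:8]2C[C@:2]21C` has a new five-membered ring fused to the three-membered one. Two bonds form, C7-C2 and N1-C8, and C2-C8 and C7-N3 drop to single bonds.

Now the forecaster's line of thought, kept short for my own later reading. The forecaster reasoned that the small ring of partner B should make it exceptionally reactive. It reasoned that making the two new bonds would let the ring carbons rehybridize and relieve the ring, so the barrier should be low and the transition state should be early. The forecaster pictured C7 as the nucleophilic end of the dipole. It expected the carbon-carbon bond to be the more developed of the two at the transition state, and it expected the nitrogen-carbon contact to be the longer one. The forecaster thought that the methyl group on C2 would stretch the carbon-carbon distance somewhat. The barrier was expected to be counted from the weakly bound complex of the two partners.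

On to the calculation, geometry before energy. The reacting atoms C7, N3, N1, C8 and C2 close a ring of five atoms at the saddle point, with the ester carbonyl group s-trans to the C7-N3 bond, and the path runs in one stage. What is the carbon-carbon distance there? The optimised saddle point has C7-C2 at 2.30 Å at the transition state. The forecast of 2.30 Å for C7-C2 is exactly the calculated value and counts as a hit. For reference, the finished bond is C7-C2 at 1.53 Å at the product end of the path. Then the other contact: the same structure shows N1-C8 at 2.29 Å at the transition state. On the nitrogen end, the forecast of 2.60 Å for N1-C8 is 0.31 Å longer than the calculated value. When the ring is done, the path ends with N1-C8 at 1.45 Å at the product end of the path.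

How far have the bonds come? A note on definitions for what comes next: charges are IAO charges and bond orders are Wiberg bond orders in the IAO basis, at B3LYP-D3(BJ)/def2-SVP. The two new contacts carry a C7-C2 bond order of 0.27 at the transition state and an N1-C8 bond order of 0.27. Inside the partners I find a C2-C8 bond order of 1.57, a C7-N3 bond order of 1.25 and an N3-N1 bond order of 2.32. In terms of progress, C7-C2 has made 28% of its change in bond order, and N1-C8 has made 26% of its change in bond order. The calculation also assigns a synchronicity of 0.97 at the transition state. Regarding the position of the saddle point along the path: the blind forecast that the transition state would be early holds: this is an early transition state.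

Charge flow between the partners is worth one line in these notes: partner A has given up 0.04 e of charge at the transition state.

Now energies, with the convention written down once: unless something else is named, an energy here is an electronic energy with zero-point energy at ωB97M-V/def2-TZVP on geometries from B3LYP-D3(BJ)/def2-SVP in the gas phase, and a barrier is counted from the complex of the two partners. Where does the cost of reaching the saddle point sit? Splitting the climb into its parts, the 17.6 kcal/mol of electronic energy to distort partner A, the 7.8 kcal/mol of electronic energy to distort partner B and the electronic interaction energy of -16.4 kcal/mol between them add up to the barrier of 9.0 kcal/mol in electronic energy above the separated molecules at B3LYP-D3(BJ)/def2-SVP in the gas phase. The far end of the path lies at a -46.3 kcal/mol reaction energy in electronic energy with zero-point energy between the minima at the two ends of the path at ωB97M-V/def2-TZVP//B3LYP-D3(BJ)/def2-SVP in the gas phase. A second functional for comparison yields a 20.4 kcal/mol barrier in electronic energy with zero-point energy above the complex of the two partners at M06-2X/def2-TZVP//B3LYP-D3(BJ)/def2-SVP in the gas phase. The value to keep in mind for this step is a 19.0 kcal/mol barrier in electronic energy with zero-point energy above the complex of the two partners at ωB97M-V/def2-TZVP//B3LYP-D3(BJ)/def2-SVP in the gas phase. As for the height of the climb, the blind forecast of 9.5 kcal/mol for the barrier in electronic energy with zero-point energy above the complex of the two partners at ωB97M-V/def2-TZVP//B3LYP-D3(BJ)/def2-SVP in the gas phase lies 9.5 kcal/mol under the calculated value.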